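In `C=[C:1]1[O:9][C:5](=O)[C@:7]1(C)C(=O)OCC>>C=[C:1]=[O:9].CCOC(=O)[C:7](C)=[C:5]=O`, the ring carbon C7 bears a methyl group and an ethyl ester group and is the stereocentre of the reactant. Its two ring neighbours are different: C1 carries an exocyclic methylene group, and C5 carries a carbonyl oxygen. The ring oxygen O9 stands between C1 and C5. The reactant is a beta-lactone, a cyclic ester with a four-membered ring. In the same step the ring is cut across two bonds that share no atom: C7-C1 breaks and C5-O9 breaks. C7-C5 rises to a double bond, and O9-C1 rises to a double bond. C1 now stands between its methylene carbon and O9 as the central atom of the parent ketene, and C5 stands between C7 and its oxygen as the central atom of a second ketene, in which C7 is the substituted end.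

We have computed 54 reactions of this reaction's class ourselves and counted them into a card (the numbers of one class's reactions, counted together); as drawn, each of them is a [2+2] cycloreversion of a 4-alkylidene beta-lactone to two ketenes; without exception they start from a beta-lactone with no group at position 3 and an exocyclic double bond at position 4 whose outer carbon bears either one group or methyl and a second group, a 4-isopropylidene beta-lactone with one group at position 3, or a 4-methylene beta-lactone with methyl and a second group at position 3. The setting: electronic energy, ωB97M-V/def2-TZVP//B3LYP-D3(BJ)/def2-SVP, the gas phase; a barrier is measured from the minimum at the reactant end of the path. Half of the card's barriers lie under 49.7 kcal/mol, half over it; the middle eight tenths reach from 45.1 kcal/mol to 54.1 kcal/mol. Tried on its own members, each left out in turn, the median of the others misses the calculated barrier by 2.6 kcal/mol on the mean; 52% of these estimates lie within two kcal/mol. Made without this reaction, the estimate is 49.7 kcal/mol. This reaction's barrier from the calculation itself is 49.3 kcal/mol. Against the card's middle eight tenths this barrier lies inside the span. The estimate came out 0.4 kcal/mol too high, a miss smaller than the card's mean error of 2.6 kcal/mol. At the saddle point, C7-C1 spans 1.61 Å to 1.77 Å over the card's middle eight tenths, is estimated at 1.65 Å and calculated at 1.78 Å; C5-O9 spans 2.32 Å to 2.46 Å over the card's middle eight tenths, is estimated at 2.42 Å and calculated at 2.28 Å.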